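Let us start where the forecaster starts, with nothing but the drawn structures on the board. The forecaster thought of the step as a single motion that strips hydrogen from two molecules and passes a proton from one nitrogen to another.

Before we follow that line, we give the two molecules their names: partner A is `[H]/[N:3]=[CH:4]\N`, which bears N3, C4 and H4, and partner B is `[H]/N=[CH:1]/[NH2:9]`, which bears C1, H9, H1 and N9. Here is the whole change with its labels: `[H]/[N:3]=[CH:4]\N.[H]/N=[CH:1]/[NH2:9]>>[NH2+]=[C-:4][NH2:3].[H][H].N=[C:1]=[NH:9]`. Reading it off the drawing, C1-H1 breaks and N9-H9 breaks on one molecule. On the other molecule H4-C4 breaks. The two freed hydrogens pair up, which means H4-H1 forms, and the proton lands on nitrogen, which means H9-N3 forms. What is left of the first molecule is a carbon that carries two nitrogens and no hydrogen, drawn with a formal negative charge on C4 and a formal positive charge on the terminal nitrogen.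

Now the reasoning toward numbers. The forecaster argued that breaking two carbon-hydrogen bonds at once while dihydrogen forms should be costly, because the hydrogens would meet with poor orbital overlap. The forecaster judged the charge-separated carbene product to be very high in energy, so that the step should run strongly against the energy gradient. From this it reasoned that the transition state should look like the products. The breaking bond from C4 to H4 was expected to be clearly stretched. The new bond from N3 to H9 was expected to be close to its final length but still somewhat stretched. The forecaster thought that donation from the flanking nitrogens and the proton relay would trim the barrier only slightly. It reasoned that this help would arrive only once the hydrogens were largely gone, which should push the saddle point toward the product side.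

We turn to the calculation and begin with geometry. The reacting atoms at the saddle point form a ring of seven atoms. For the carbon-hydrogen bond of partner A, the optimised structures have H4-C4 measuring 1.10 Å at the reactant end of the path and H4-C4 measuring 1.55 Å at the transition state. On this length, the forecast of 1.55 Å for H4-C4 came out exactly right, which counts as a hit. Next we ask about the proton on its way between the nitrogens, where we find H9-N3 measuring 1.04 Å and H9-N3 measuring 1.01 Å at the product end of the path. The blind forecast of 1.25 Å for H9-N3 at the transition state came out 0.21 Å too long.

How far have the bonds come at that point? A word on terms: by bond order is meant the Wiberg bond order in the IAO basis, by charge the IAO charge, at B3LYP-D3(BJ)/def2-SVP. In the computed bond orders, H9-N3 has covered 85% of the way to its product bond order at the transition state, and H4-C4 has covered 59% of the way to its product bond order. Over the whole set, the several forming and breaking bonds have made 71% of their change in bond order on average. As for where the saddle point lies along the path, the blind forecast that the transition state would be late holds: the saddle point is late.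

That leaves the height of the climb, and for it we need a convention: barriers are counted from the separated molecules; unless something else is named they are given in electronic energy, in the gas phase, at ωB97M-V/def2-TZVP//B3LYP-D3(BJ)/def2-SVP. The products come with a 51.5 kcal/mol reaction energy in electronic energy between the separate, relaxed molecules of the two sides at ωB97M-V/def2-TZVP//B3LYP-D3(BJ)/def2-SVP in the gas phase. For the saddle point itself we arrive at a barrier of 77.4 kcal/mol in electronic energy above the separated molecules at ωB97M-V/def2-TZVP//B3LYP-D3(BJ)/def2-SVP in the gas phase. Set against that figure, the blind forecast of 70.0 kcal/mol for the barrier in electronic energy above the separated molecules at ωB97M-V/def2-TZVP//B3LYP-D3(BJ)/def2-SVP in the gas phase came out 7.4 kcal/mol too low.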